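Two paths leave the same four-membered ring, and both leave it through the same bond. The starting structure is `CC(=O)[C:5]1=[CH:2][C:9](=O)[C@@H:6]1C`. Read it atom by atom: C5 carries the acetyl group and is double-bonded to C2, which bears one hydrogen. C2 is joined to the ring carbonyl carbon C9. C9 is joined to C6, which bears the methyl group and one hydrogen, and C6 is bonded back to C5.

The Z-alkene path is drawn as `CC(=O)[C:5]1=[CH:2][C:9](=O)[C@@H:6]1C>>CC(=O)/[C:5]([CH:2]=[C:9]=O)=[CH:6]\C`, the E-alkene path as `CC(=O)[C:5]1=[CH:2][C:9](=O)[C@@H:6]1C>>CC(=O)/[C:5]([CH:2]=[C:9]=O)=[CH:6]/C`. What changes in the ring? C9-C6 breaks, and the ring is gone. C9-C2 gains double-bond character, so C9 ends up as the middle carbon of a ketene unit, still holding its oxygen. C2-C5 drops to a single bond. C5-C6 rises to a double bond. The acetyl group stays on C5 and the methyl group stays on C6, and the product is an isomer of the reactant.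

Where, then, do the paths part? The atoms are joined alike in both products, and the difference lies at the double bond between C5 and C6. The Z-alkene path ends at `C/[CH:6]=[C:5](/[CH:2]=[C:9]=O)C(C)=O`, the E-alkene path at `C/[CH:6]=[C:5](\[CH:2]=[C:9]=O)C(C)=O`. The methyl group on C6 stands on one side of that double bond in the one product and on the other side in the other. Some questions are open. How far has the ring opened at each transition state? Do the two transition states differ at the breaking bond? And how high is each barrier above the common start?

Take the ring opening. By bond order is meant the Wiberg bond order in the IAO basis, by charge the IAO charge, at B3LYP-D3(BJ)/def2-SVP. For the position of the saddle point on the way from ring to chain, the transition state is central in both paths.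

Next comes the breaking bond itself, with the two carbons that it joins. The two paths are about the same in the C9-C6 distance, the charge on C9 and the charge on C6, all at the transition state.

Now the height of each transition state. What follows is electronic energy at ωB97M-V/def2-TZVP on geometries from B3LYP-D3(BJ)/def2-SVP in the gas phase, with each barrier counted from the reactant at its lowest located minimum, wherever nothing else is named. Both paths start from `CC(=O)C1=CC(=O)[C@@H]1C`, one and the same minimum. From the Z-alkene path to the E-alkene path the barrier in electronic energy above the reactant at its lowest located minimum at ωB97M-V/def2-TZVP//B3LYP-D3(BJ)/def2-SVP in the gas phase goes up by 3.5 kcal/mol, from 28.4 kcal/mol to 31.9 kcal/mol. With both barriers in hand, the Z-alkene path is favoured over the E-alkene path, of the paths computed.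

What of the two ends of the paths? Each product is an open chain with the same groups on the same atoms, and the two differ in the alkene geometry named above. Does that difference show in the energy of the reaction? The reaction energy in electronic energy between the reactant and the product, each at its lowest located minimum at ωB97M-V/def2-TZVP//B3LYP-D3(BJ)/def2-SVP in the gas phase on the Z-alkene path, 0.8 kcal/mol, is higher than that on the E-alkene path, -4.8 kcal/mol.

One question stays: how far does the gap between the two barriers hang on the level of theory? The geometries give a second pair of barriers, from the same two transition states. The barrier in electronic energy above the reactant at its lowest located minimum at B3LYP-D3(BJ)/def2-SVP in the gas phase on the E-alkene path, 28.7 kcal/mol, is higher than that on the Z-alkene path, 24.8 kcal/mol.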